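`F[c:6]1[n:4][n:3][cH:1][n:2][n:10]1.C[Si](C)(C)/[CH:9]=[CH:11]/C`

I begin with the groups. A fluorine sits on C6 of the ring. C1 carries a single hydrogen. On the alkene, C9 carries the trimethylsilyl group and C11 carries the methyl group. Now the step as drawn: `F[c:6]1[n:4][n:3][cH:1][n:2][n:10]1.C[Si](C)(C)/[CH:9]=[CH:11]/C>>C[Si](C)(C)[C@H:9]1[C@@H:1]2[N:3]=[N:4][C@@:6](F)([N:10]=[N:2]2)[C@@H:11]1C`. The step drawn here, read from left to right, is a Diels-Alder reaction of an azine with an alkene or allene.

I read the ring next. It has six atoms, four of them nitrogen. N3 and N4 link C1 to C6 on one side. N2 and N10 link them on the other. Two bonds form: C6-C11 and C1-C9. C11-C9 drops to a single bond. C6-N10, N2-C1, C6-N4 and N3-C1 each drop to a single bond. N4-N3 and N10-N2 each rise to a double bond. That is my reading of the drawing, and I commit to it.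

What would one expect from these groups? The forecaster reasoned that electrons would flow from the alkene into the ring. The forecaster reasoned that the silyl group would make C9 the more nucleophilic end of the alkene. It reasoned that C1 would be the more accessible ring carbon, with only its hydrogen. The forecaster concluded that C1-C9 would change before C6-C11. It expected a single stage, since no intermediate would be well stabilised. The forecaster judged that the fluorine and the two alkene groups would help the barrier. The forecaster expected a central transition state.

Now I turn to the path, and I fix my terms. Unless something else is named, an energy here is an electronic energy at B3LYP-D3(BJ)/def2-SVP in the gas phase and a barrier is counted from the complex of the two partners. By bond order is meant the Wiberg bond order in the IAO basis, by charge the IAO charge.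

I look at C6-C11 and C1-C9. 23% into the stretch of the path in which the bonds change, the electronic energy at B3LYP-D3(BJ)/def2-SVP in the gas phase stands at 9.4 kcal/mol above the complex of the two partners; C6-C11 is 2.49 Å long (bond order 0.10), C1-C9 is 2.42 Å long (0.13).

Where does the transition state lie? The transition state is reached at 53% of the stretch of the path in which the bonds change. The blind forecast that the transition state would be central does not hold: at the transition state the two forming bonds stand, on average, at 38% of their change in bond order; under 40% counts as early and over 60% as late, so it is early; the per cent of the stretch measures something else, the place on the way.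

How do the bonds change along the path? The blind forecast that the path would run in one stage holds: along the path the bonds change in one stage.

What do C1-C9 and C6-C11 do along the stretch? C1-C9 has made half of its change by 59% of the stretch of the path in which the bonds change. C6-C11 has made half of its change by 63% of that stretch. The blind forecast that C1-C9 would change before C6-C11 along the path stays open: the calculation does not settle it.

How high is the top? The calculation gives a 16.2 kcal/mol barrier in electronic energy above the complex of the two partners at ωB97M-V/def2-TZVP//B3LYP-D3(BJ)/def2-SVP in the gas phase. Beside it stands a 14.0 kcal/mol barrier in electronic energy above the complex of the two partners at B3LYP-D3(BJ)/def2-SVP in the gas phase. The blind forecast of 17.0 kcal/mol for the barrier in electronic energy above the complex of the two partners at B3LYP-D3(BJ)/def2-SVP in the gas phase turned out 3.0 kcal/mol too high.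

I look again at C6-C11 and C1-C9. 98% into the stretch of the path in which the bonds change, the electronic energy at B3LYP-D3(BJ)/def2-SVP in the gas phase stands at 10.1 kcal/mol below the complex of the two partners; C6-C11 is 1.69 Å long (bond order 0.84), C1-C9 is 1.66 Å long (0.88). The point at 98% of that stretch is not the path's end: its energy stands 6.6 kcal/mol above the minimum at the product end of the path. I close with a reaction energy of -16.7 kcal/mol in electronic energy between the minima at the two ends of the path at B3LYP-D3(BJ)/def2-SVP in the gas phase. This step's reaction energy is better taken from ωB97M-V/def2-TZVP, which on the same geometries gives -22.2 kcal/mol.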